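On the reactant side stand a four-membered lactam ring and a molecule of dihydrogen: `[H]/N=C1/C[C:3](=O)[N:9]1C.[H][H]>>[H]/N=C(/C[CH:3]=O)[NH:9]C`. The ring holds an amide carbonyl, a methylene group, an imine carbon and a nitrogen that carries a methyl group. The product is an open chain with an aldehyde at one end and an amidine at the other. C3-Ha and N9-Hb form; Hb-Ha and N9-C3 break. The reacting atoms form a ring of four atoms at the transition state. In the calculation, at the reactant end of the path the two partners lie side by side in one complex.

Atom by atom, the IAO charge, at B3LYP-D3(BJ)/def2-SVP, in e at the reactant end of the path, then at the transition state, then at the product end: Ha 0.01, -0.10, 0.10; Hb -0.01, 0.19, 0.27; N9 -0.19, -0.35, -0.34; C3 0.44, 0.42, 0.27.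

Ha is the hydrogen that ends up as the aldehyde hydrogen on the carbonyl carbon C3. For this atom the calculation finds that Ha is more negative at the transition state than at either end of the path: by 0.11 e than at the reactant end, by 0.20 e than at the product end. N9 is the ring nitrogen, placed between the carbonyl carbon and the imine carbon, with the methyl group as its third neighbour, and on the way to the transition state N9 has become more negative by 0.16 e: the largest such shift among the named atoms. Hb is the other hydrogen of dihydrogen, the one that becomes the amidine's hydrogen on N9, and among the named atoms Hb has become more positive by 0.20 e on the way to the transition state, more than any other.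

Again reactant end, transition state, product end of the path: the Wiberg orders (IAO basis, at B3LYP-D3(BJ)/def2-SVP) of the bonds that change: C3-Ha 0.00, 0.30, 0.90; N9-Hb 0.00, 0.30, 0.86; Hb-Ha 1.00, 0.43, 0.00; N9-C3 1.10, 0.46, 0.00.

N9-C3 is the amide bond of the lactam ring, and C3-Ha is the aldehyde's new bond to hydrogen. In the computed path, of the bonds that form or break, N9-C3, which breaks, has come furthest at the transition state, 58% of its change in bond order, and C3-Ha, which forms, least, 34%.

Added up over the changing bonds that end at one atom, the Wiberg orders at the reactant end of the path, at the transition state and at the product end come to: Ha (C3-Ha and Hb-Ha): 1.00, 0.73, 0.90, lowest at the transition state; N9 (N9-Hb and N9-C3): 1.10, 0.76, 0.86, lowest at the transition state; Hb (N9-Hb and Hb-Ha): 1.00, 0.73, 0.86, lowest at the transition state.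

Where a labelled atom with two or more changing bonds is more negative at the transition state than at either end of the path, the sum of these bonds' orders is lowest at the transition state, by 0.10 or more against both ends, in 95 of every 100 such atoms in the steps computed for this set as this one was, neither lowest nor highest by that much in 5, and highest in 0; Ha belongs to the 95 with the lowest sum at the transition state.

For the opening of the lactam ring by dihydrogen across N9-C3, the computed result is a barrier in electronic energy above the separated molecules at ωB97M-V/def2-TZVP//B3LYP-D3(BJ)/def2-SVP in the gas phase that comes to 68.4 kcal/mol.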